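Look first at the molecule as drawn, `O=C[C@@H]1[NH:1][CH2:8]1`. You see a three-membered ring made of one nitrogen and two carbons. One ring carbon carries the aldehyde group. The other ring carbon, C8, carries the hydrogen H8 and sits directly next to the ring nitrogen N1, which has a hydrogen of its own. Now look at the product, `O=C[C@@H]1[NH2+:1][CH-:8]1`. What has moved? Only H8. The bond C8-H8 breaks, and the bond N1-H8 forms. C8 is drawn with a negative formal charge, N1 with a positive one, and the two charged atoms are ring neighbours. The aldehyde group is bonded to neither of them.

What would you say with nothing but these drawings? A forecaster tried exactly that. The forecaster reasoned that opposite charges on neighbouring ring atoms would make the product costly. It reasoned further that H8 would have to bridge C8 and N1 at very acute angles, an arrangement it expected to be expensive for a hydrogen shift in its own right. From these two costs it expected a high barrier. With the product so high, the forecaster thought that the transition state would come late on the path. The forecaster argued that C8-H8 would have to stretch before H8 could come within bonding reach of N1, so it expected the breaking to run ahead of the forming. The forecaster pictured no resting place between the two changes, so it expected a path in one stage.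

Now walk along the computed path with me. Two conventions before any number. On energies: unless something else is named, an energy here is an electronic energy at B3LYP-D3(BJ)/def2-SVP in the gas phase, and a barrier is counted from the minimum at the reactant end of the path. On bonding: the bond orders are of Wiberg's kind, in the IAO basis.

Where does H8 stand on the way up? Keep your eye on its two distances, one to the carbon and one to the nitrogen: 30% into the stretch of the path in which the bonds change, the electronic energy at B3LYP-D3(BJ)/def2-SVP in the gas phase stands at 63.8 kcal/mol above the minimum at the reactant end of the path; N1-H8 is 1.37 Å long (bond order 0.24), C8-H8 is 1.21 Å long (0.67).

How high is the top? The path's summit gives a barrier of 69.5 kcal/mol in electronic energy above the minimum at the reactant end of the path at B3LYP-D3(BJ)/def2-SVP in the gas phase. A second treatment on the same geometries yields a barrier of 68.5 kcal/mol in electronic energy above the minimum at the reactant end of the path at ωB97M-V/def2-TZVP//B3LYP-D3(BJ)/def2-SVP in the gas phase. The blind forecast of 62.0 kcal/mol for the barrier in electronic energy above the minimum at the reactant end of the path at B3LYP-D3(BJ)/def2-SVP in the gas phase came out 7.5 kcal/mol too low.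

And where along the stretch is that summit? Here the transition state comes at 52% of the stretch of the path in which the bonds change. As to its position, the blind forecast that the transition state would be late does not hold: judged by how far the bond changes have come, the transition state is central.

Next, step past the top and look again at H8 and its two partners: 72% into the stretch of the path in which the bonds change, the electronic energy at B3LYP-D3(BJ)/def2-SVP in the gas phase stands at 67.5 kcal/mol above the minimum at the reactant end of the path; N1-H8 is 1.06 Å long (bond order 0.72), C8-H8 is 1.58 Å long (0.17).

Which bond goes when? The calculation locates two midpoints: C8-H8 is half changed at 45% of the stretch of the path in which the bonds change, and N1-H8 is half changed at 47% of that stretch. Turning to the sequence: the blind forecast that C8-H8 would change before N1-H8 along the path stays open: the calculation does not settle it.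

One question is left, the shape of the path as a whole. The forecast that the path would run in one stage holds: the path has a single stage.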